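A student asks: how high is the barrier of this step, and how far does that number differ from one level of theory to the next?

Let us start from the drawing, `Br[C:2]#[N+:6][O-:8].COC(=O)[CH:4]=[C:1](C)C>>COC(=O)[C@@H:4]1[O:8][N:6]=[C:2](Br)[C:1]1(C)C`. In one molecule, C2 carries a bromine atom and a triple bond to N6, and N6 carries O8, which bears the negative charge. In the other, C1 carries two methyl groups, while C4 carries one hydrogen and the methyl ester group. C1 and C4 are the two ends of a double bond. Two bonds form, C2-C1 and O8-C4, so a five-membered ring closes from C4, O8, N6, C2 and C1. C1-C4 drops to a single bond and C2-N6 drops to a double bond.

As drawn, from left to right, this step is a 1,3-dipolar cycloaddition of a nitrile oxide to an alkene.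

The saddle point of this step and the minima on both sides were optimised at B3LYP-D3(BJ)/def2-SVP in the gas phase. At the saddle point the reacting atoms form a ring of five atoms, and the carbonyl group on C4 is s-cis, its oxygen on the same side of its bond to C4 as the double bond C1-C4. Every other level below is a single point on those geometries. So three questions are open. How high is the barrier at the geometry's own level? What do the other levels give for the barrier and for the reaction energy? How far does each of those barriers lie from that of the geometry's own level?

Take the barrier at the geometry's own level. Unless something else is named, an energy here is an electronic energy at B3LYP-D3(BJ)/def2-SVP in the gas phase and a barrier is counted from the separated molecules. The calculation arrives at a barrier of 7.0 kcal/mol in electronic energy above the separated molecules at B3LYP-D3(BJ)/def2-SVP in the gas phase.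

Now the other levels, taken name by name, with each basis set in turn. The opening single point brings a barrier of 15.9 kcal/mol in electronic energy above the separated molecules at B3LYP/def2-SVP//B3LYP-D3(BJ)/def2-SVP in the gas phase. Next stands a barrier of 8.1 kcal/mol in electronic energy above the separated molecules at PBE0-D3(BJ)/def2-SVP//B3LYP-D3(BJ)/def2-SVP in the gas phase. Then comes a barrier of 10.2 kcal/mol in electronic energy above the separated molecules at PBE0-D3(BJ)/def2-TZVP//B3LYP-D3(BJ)/def2-SVP in the gas phase. After that we have a barrier of 15.8 kcal/mol in electronic energy above the separated molecules at M06-2X/def2-TZVP//B3LYP-D3(BJ)/def2-SVP in the gas phase. The closing single point yields a barrier of 15.2 kcal/mol in electronic energy above the separated molecules at ωB97X-D/def2-TZVP//B3LYP-D3(BJ)/def2-SVP in the gas phase.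

Now the whole step, from the two separate molecules to the ring. For the geometry's own level, this is a reaction energy that comes to -43.8 kcal/mol in electronic energy between the separate, relaxed molecules of the two sides at B3LYP-D3(BJ)/def2-SVP in the gas phase. The single points, in their order again, open with a reaction energy that comes to -34.6 kcal/mol in electronic energy between the separate, relaxed molecules of the two sides at B3LYP/def2-SVP//B3LYP-D3(BJ)/def2-SVP in the gas phase. Next stands a reaction energy that comes to -49.7 kcal/mol in electronic energy between the separate, relaxed molecules of the two sides at PBE0-D3(BJ)/def2-SVP//B3LYP-D3(BJ)/def2-SVP in the gas phase. Then comes a reaction energy that comes to -47.9 kcal/mol in electronic energy between the separate, relaxed molecules of the two sides at PBE0-D3(BJ)/def2-TZVP//B3LYP-D3(BJ)/def2-SVP in the gas phase. After that we have a reaction energy that comes to -48.6 kcal/mol in electronic energy between the separate, relaxed molecules of the two sides at M06-2X/def2-TZVP//B3LYP-D3(BJ)/def2-SVP in the gas phase. The closing single point yields a reaction energy that comes to -46.6 kcal/mol in electronic energy between the separate, relaxed molecules of the two sides at ωB97X-D/def2-TZVP//B3LYP-D3(BJ)/def2-SVP in the gas phase.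

That leaves the distance of each barrier from the geometry's own level, in the order used above. Going from B3LYP-D3(BJ)/def2-SVP to B3LYP/def2-SVP//B3LYP-D3(BJ)/def2-SVP, in electronic energy in the gas phase, raises the barrier, counted from the separated molecules, by 8.9 kcal/mol. Next, going from B3LYP-D3(BJ)/def2-SVP to PBE0-D3(BJ)/def2-TZVP//B3LYP-D3(BJ)/def2-SVP, in electronic energy in the gas phase, raises the barrier, counted from the separated molecules, by 3.2 kcal/mol. Then, going from B3LYP-D3(BJ)/def2-SVP to M06-2X/def2-TZVP//B3LYP-D3(BJ)/def2-SVP, in electronic energy in the gas phase, raises the barrier, counted from the separated molecules, by 8.8 kcal/mol. And going from B3LYP-D3(BJ)/def2-SVP to ωB97X-D/def2-TZVP//B3LYP-D3(BJ)/def2-SVP, in electronic energy in the gas phase, raises the barrier, counted from the separated molecules, by 8.2 kcal/mol.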